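`C[C:9]1=[C:7](C)C[CH2:4][C:6]1=O`

Student: What does it do to this ring contraction if the methyl group on C7 is replaced by a hydroxy group?

Look at the drawn structures. The methyl member is `C[C:9]1=[C:7](C)C[CH2:4][C:6]1=O>>C[C:9](=[C:6]=O)[C:7]1(C)C[CH2:4]1`, and the hydroxy member is `C[C:9]1=[C:7](O)C[CH2:4][C:6]1=O>>C[C:9](=[C:6]=O)[C:7]1(O)C[CH2:4]1`. In both reactants a five-membered ring holds a carbonyl carbon, C6, and a double bond between C9 and C7. C9 bears a methyl group in both. C4 is a ring methylene carbon bonded to C6. Between reactant and product C4-C6 breaks and C4-C7 forms. The product holds a three-membered ring at C7 and a ketene unit made of C9, C6 and the oxygen atom. The four reacting atoms make a ring of four at the saddle point. The varied group sits directly on C7, an atom that takes up a new bond.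

From the structures alone, the forecaster reasoned that the hydroxy group on C7 would feed electron density through the double bond into the carbonyl group of the reactant. It reasoned that a methyl group in that place would give a weaker stabilisation. The forecaster expected this conjugation to be largely gone at the saddle point, where C7 would be turning into a saturated carbon. The forecaster thought that positive character on C7 might be helped by the hydroxy group, but it expected the lost conjugation to weigh more. The methyl member should then need the smaller climb, with a gap of a few units between the two.

Now the energies, with their convention: barriers are counted from the reactant as the data set optimised it on its own; unless something else is named they are given in electronic energy, in the gas phase, at B3LYP-D3/TZVP. The energies are the RGD1 data set's own, at B3LYP-D3/TZVP; the set assigned each saddle point to its reaction with a trained classifier and reports no path followed from any of them at a DFT level; bond orders and charges are ours, at B3LYP-D3(BJ)/def2-SVP on the data set's geometries. On the two barriers: the blind forecast that the methyl member would have the lower barrier does not hold: the barrier in electronic energy at B3LYP-D3/TZVP in the gas phase (above the reactant as the data set optimised it on its own) for the hydroxy member, 73.8 kcal/mol, is lower than that for the methyl member, 82.0 kcal/mol. Set side by side, the barrier in electronic energy at B3LYP-D3/TZVP in the gas phase (above the reactant as the data set optimised it on its own) of the hydroxy member lies 8.2 kcal/mol below that of the methyl member. On the size of that gap: the blind forecast of 4.0 kcal/mol for the gap by which the methyl member would lie below the other, both barriers taken in electronic energy at B3LYP-D3/TZVP in the gas phase (above the reactant as the data set optimised it on its own), came out 12.2 kcal/mol too large.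

Next the two saddle points. The group stands on C7. The bond to ask about is C4-C7: C4-C7 at the transition state of the hydroxy member, 1.92 Å, is shorter than that bond at the transition state of the methyl member, 1.96 Å. Inside the methyl member, C4-C6 at the transition state of the methyl member, 2.14 Å, is longer than C4-C7, 1.96 Å. Inside the hydroxy member, C4-C7 at the transition state of the hydroxy member, 1.92 Å, is shorter than C4-C6, 2.15 Å. On where the saddle point lies between the two sides: the transition state is central in both members.

For the charges a definition is needed: charges are IAO charges and bond orders are Wiberg bond orders in the IAO basis, at B3LYP-D3(BJ)/def2-SVP on the data set's geometries. On the substituted carbon the calculation gives a difference: the charge on C7 at the transition state of the hydroxy member, 0.33 e, is more positive than that at the transition state of the methyl member, 0.16 e. Elsewhere among the reacting atoms, the two members are about the same in the C4-C6 distance, the charge on C4 and the charge on C6, all at the transition state.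

What remains is the product side of the step, where the calculation finds that the reaction energy in electronic energy at B3LYP-D3/TZVP in the gas phase (between the molecules of the two sides, each as the data set optimised it on its own) for the hydroxy member, 44.6 kcal/mol, is higher than that for the methyl member, 38.8 kcal/mol.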